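`C[c:11]1[n:1][n:4][cH:8][n:10][n:9]1.CS[C:2]#[C:6]C>>CS[C:2]1=[C:6](C)[C@:11]2(C)[N:1]=[N:4][C@H:8]1[N:10]=[N:9]2`

`C[c:11]1[n:1][n:4][cH:8][n:10][n:9]1.CC[C:2]#[C:6]C>>CC[C:2]1=[C:6](C)[C@@:11]2(C)[N:1]=[N:4][C@@H:8]1[N:10]=[N:9]2`

One class holds both reactions shown: taken from left to right as drawn, either one is a Diels-Alder reaction of an azine with an alkyne.

The ring partner is the same in the methylthio member and the ethyl member: a six-membered ring of four nitrogens and two carbons, with a methyl group on C11 and a hydrogen on C8. Its partner on the left-hand side is an alkyne with a methyl group on C6. Each left-hand side is two separate molecules, and each right-hand side is one bicyclic molecule with C11 and C8 as bridgeheads, joined by three bridges of two atoms each. New on the right-hand side are two carbon-carbon single bonds, C11-C6 and C8-C2. The triple bond C2-C6 is gone, and a double bond stands there. The alternating double bonds of the ring are gone too: C11-N1, C11-N9, C8-N4 and C8-N10 are drawn single, while N1-N4 and N9-N10 are drawn double. The one group changed stands on C2: a methylthio group, bonded through sulfur, in the methylthio member, and an ethyl group, bonded through its methylene end, in the ethyl member. On the left-hand side it is on C2, an atom whose bonds change. On the right-hand side it is on that same atom, next to C8 and C6.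

Structures are not part of the comparison: reactants and products are those of B3LYP-D3(BJ)/def2-SVP, and so are the harmonic frequencies; for both members the reaction energy is taken between the separate, relaxed molecules of the two sides, right-hand side less left-hand side; which member has the lower, that is the more negative, reaction energy is said only for differences above 1.0 kcal/mol; what is compared throughout is the reaction energy at B3LYP-D3(BJ)/def2-SVP in the gas phase; in the zero-point-corrected energy each molecule's electronic energy is raised by the zero-point energy of its harmonic vibrations.

The methylthio member has a reaction energy of -39.1 kcal/mol in electronic energy, the ethyl member one of -37.5 kcal/mol, so that the methylthio member lies 1.6 kcal/mol lower.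

In the zero-point-corrected energy the reaction energy of the methylthio member is -35.7 kcal/mol and that of the ethyl member -34.0 kcal/mol; the difference comes to 1.7 kcal/mol, and the lower value belongs to the methylthio member.

The difference, the ethyl member's reaction energy less the methylthio member's, is what a formal exchange would cost or give: the ethyl member's reaction forwards together with the methylthio member's backwards.

From electronic energy to the zero-point-corrected energy, +3.4 kcal/mol is the shift of the methylthio member's reaction energy and +3.5 kcal/mol that of the ethyl member's; with its sign, the difference is +1.6 kcal/mol before and +1.7 kcal/mol after the change, 0.1 kcal/mol apart.

Within the class (100 counted pairs from 84 reactions), signs aside, the median is 3.5 kcal/mol for a reaction energy's shift and 0.3 kcal/mol for a difference's change, and 0.5 kcal/mol bounds the change in eight pairs out of ten; 82 pairs can be ranked in electronic energy, and in the zero-point-corrected energy the ranking is unchanged in 75, reversed in none and lost, as too close, in 7; this pair was itself counted for the class.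

Given a further pair from this class, the difference in the zero-point-corrected energy can be put equal to the one in electronic energy, a rule that is off by 0.5 kcal/mol or less eight times out of ten; of the 82 ranked pairs the ranking survives in 75; single reaction energies are shifted at least twice as much, 3.5 kcal/mol against 0.3 kcal/mol in the median; agreement between the two settings is counted; the accuracy of the harmonic treatment is a separate matter.

Held against that rule, this pair's difference changes by 0.1 kcal/mol, within the rule's 0.5 kcal/mol; the ranking is the same both times: the methylthio member lies lower in electronic energy and in the zero-point-corrected energy.

How often such an estimate holds was counted on some computed cases of the class; for further cases it may hold less often.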